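`FC(F)(F)[C:4]([O:6][C@H:7](c1ccncc1)[CH:3]=[CH2:9])=[NH:2]`

The ring to keep in view has six atoms: N2, C4, O6, C7, C3 and C9. The step as drawn is `FC(F)(F)[C:4]([O:6][C@H:7](c1ccncc1)[CH:3]=[CH2:9])=[NH:2]>>FC(F)(F)[C:4](=[O:6])[NH:2][CH2:9]/[CH:3]=[CH:7]/c1ccncc1`. As drawn, from left to right, this step is a [3,3]-sigmatropic rearrangement of an allylic imidate to an amide (the Overman type).

Reading the left side: C4 carries the trifluoromethyl group, has a double bond to N2 and a single bond to O6. O6 is bonded to C7, a stereocentre that carries the pyridine ring and the vinyl group made of C3 and C9. N2 and C9 stand at the two ends of the chain N2, C4, O6, C7, C3, C9, so a bond between them closes the ring. Reading the right side: C4 has a double bond to O6 and a single bond to N2, N2 is bonded to C9, and the double bond between C3 and C7 is drawn trans, with the pyridine ring on C7. N2 carries one hydrogen on both sides, and no hydrogen moves.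

So N2-C9 forms and O6-C7 breaks. Around them, C4-O6 rises to a double bond, C7-C3 rises to a double bond, N2-C4 drops to a single bond and C3-C9 drops to a single bond.

Conventions for these notes: what follows is electronic energy at B3LYP-D3(BJ)/def2-SVP in the gas phase, with each barrier counted from the minimum at the reactant end of the path, wherever nothing else is named. Charges are IAO charges and bond orders are Wiberg bond orders in the IAO basis.

Take N2-C9 and O6-C7 as the two to watch: once 2% of the stretch of the path in which the bonds change lies behind, the electronic energy at B3LYP-D3(BJ)/def2-SVP in the gas phase has come to 15.6 kcal/mol above the minimum at the reactant end of the path; N2-C9 measures 2.65 Å (bond order 0.03), O6-C7 measures 1.52 Å (0.81).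

How high is the barrier along this path? The calculation gives a barrier that comes to 27.0 kcal/mol in electronic energy above the minimum at the reactant end of the path at B3LYP-D3(BJ)/def2-SVP in the gas phase. Beside it stands a barrier that comes to 32.8 kcal/mol in electronic energy above the minimum at the reactant end of the path at ωB97M-V/def2-TZVP//B3LYP-D3(BJ)/def2-SVP in the gas phase.

Where does the transition state lie? The transition state comes at 43% of the stretch of the path in which the bonds change.

And what do N2-C9 and O6-C7 look like at that point? Once 43% of the stretch of the path in which the bonds change lies behind, the electronic energy at B3LYP-D3(BJ)/def2-SVP in the gas phase has come to 27.0 kcal/mol above the minimum at the reactant end of the path; N2-C9 measures 2.30 Å (bond order 0.24), O6-C7 measures 1.97 Å (0.37).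

Which of these two has come further there? At the transition state, O6-C7 is further along than N2-C9.

Do the two bonds change together or one after the other? Along the path O6-C7 changes before N2-C9.

At what point does each of them reach half of its change? O6-C7 reaches half of its change at 37% of the stretch of the path in which the bonds change, and N2-C9 reaches half of its change at 62% of that stretch.

The path has a single stage.

Then N2-C9 and O6-C7 once more: once 97% of the stretch of the path in which the bonds change lies behind, the electronic energy at B3LYP-D3(BJ)/def2-SVP in the gas phase has come to 0.7 kcal/mol above the minimum at the reactant end of the path; N2-C9 measures 1.59 Å (bond order 0.89), O6-C7 measures 2.37 Å (0.04).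

The path goes on beyond the point at 97% of that stretch: the energy there is still 22.5 kcal/mol above the minimum at the product end of the path. The step has a reaction energy of -21.8 kcal/mol in electronic energy between the minima at the two ends of the path at B3LYP-D3(BJ)/def2-SVP in the gas phase.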